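The bonds to be made and broken stand in the labelled reaction `[H]/N=[C:7](\C=C)[C:9](=C)C.[NH3:5]>>[H]/N=[CH:7]\C=C.C=[C:9](C)[NH2:5]`: C7-H5 forms, C9-N5 forms, N5-H5 breaks and C9-C7 breaks. The steps of one class all share one pattern of changing bonds between the same elements; in this step a carbon-hydrogen bond forms, a carbon-nitrogen bond forms, a carbon-carbon bond breaks and a hydrogen-nitrogen bond breaks; the members are steps that start from two molecules, taken from a public data set and computed anew. In the steps of one class the same bonds change and the same ones share an atom; the members have at most 10 non-hydrogen atoms. The first reactant, `[H]/N=[C:7](\C=C)[C:9](=C)C`, is a neutral open-chain imine. Its imine carbon C7 carries a double bond to a nitrogen that bears one hydrogen, a vinyl group, and the single bond to C9. C9 is the central carbon of an isopropenyl group: beyond that single bond it bears a methyl group and a double bond to a methylene end. C7 and C9 are neighbours, each carrying one double bond of its own. The second reactant, `[NH3:5]`, is ammonia, and its nitrogen N5 bears three hydrogens, one of them H5. At the saddle point the reacting atoms C7, H5, N5 and C9 form a ring of four atoms. The products are the imine `[H]/N=[CH:7]\C=C`, in which C7 now bears the former H5 in place of C9, and the enamine `C=[C:9](C)[NH2:5]`, in which C9 now bears the amino group of N5 in place of C7. Electronic energies in the gas phase, barriers from the separated molecules; both levels on geometries from B3LYP-D3(BJ)/def2-SVP. +1.0 kcal/mol: by so much this step's barrier moves from M06-2X/def2-TZVP, 82.4 kcal/mol, to ωB97M-V/def2-TZVP, 83.4 kcal/mol. The class's own record, 90 steps computed alike: a median move of +0.6 kcal/mol, eight of ten from +0.1 kcal/mol to +1.1 kcal/mol: this step lies inside that span. For a next step computed alike expect the barrier at ωB97M-V/def2-TZVP within 0.5 kcal/mol of its barrier at M06-2X/def2-TZVP plus the class's median: of the steps counted, eight of ten or more bear that out. If nothing is added, this step's barrier at M06-2X/def2-TZVP is 1.0 kcal/mol off the one at ωB97M-V/def2-TZVP; the sum with the median, 83.0 kcal/mol, is 0.4 kcal/mol off, within the allowance. This step is itself among the 90 steps counted.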